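`C=C(O)[N+:7](C)([O-:8])[CH3:3]`

Bond bookkeeping to start: C3-O8 forms and C3-N7 breaks. Nothing else on the skeleton changes. The whole step is `C=C(O)[N+:7](C)([O-:8])[CH3:3]>>C=C(O)[N:7](C)[O:8][CH3:3]`.

Reading the reactant `C=C(O)[N+:7](C)([O-:8])[CH3:3]`: N7 carries a formal positive charge and four substituents, namely the oxide oxygen O8 with its formal negative charge, two methyl groups, and the vinyl carbon that also bears the hydroxyl group. C3 is one of the two methyl carbons. O8 and C3 are both attached to N7, so the methyl group moves from an atom to its direct neighbour. In the product `C=C(O)[N:7](C)[O:8][CH3:3]` the formal charges are gone, N7 has three substituents, and O8 sits between N7 and C3 as a methoxy oxygen. The alkene and the hydroxyl group are drawn the same on both sides.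

The saddle point and the minima on both sides of it were optimised at B3LYP-D3(BJ)/def2-SVP in the gas phase. Every other level below is a single point on those structures.

Questions for these notes. How high is the climb for handing a methyl group from N7 to O8? What does each of the other levels give for that same climb? How much of it belongs to the dispersion term? And where does the product end of the path lie?

Convention, so I do not mix things up later: unless something else is named, an energy here is an electronic energy at B3LYP-D3(BJ)/def2-SVP in the gas phase, and a barrier is counted from the minimum at the reactant end of the path.

For the methyl shift the optimisation level itself yields a barrier of 55.8 kcal/mol in electronic energy above the minimum at the reactant end of the path at B3LYP-D3(BJ)/def2-SVP in the gas phase. Leaving out the dispersion correction, I get a barrier of 55.2 kcal/mol in electronic energy above the minimum at the reactant end of the path at B3LYP/def2-SVP//B3LYP-D3(BJ)/def2-SVP in the gas phase. Next in the list comes a barrier of 61.3 kcal/mol in electronic energy above the minimum at the reactant end of the path at M06-2X/def2-TZVP//B3LYP-D3(BJ)/def2-SVP in the gas phase. The remaining single point has a barrier of 58.7 kcal/mol in electronic energy above the minimum at the reactant end of the path at ωB97M-V/def2-TZVP//B3LYP-D3(BJ)/def2-SVP in the gas phase.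

Now the reaction energies, same order of levels. The geometry's own level has a reaction energy of -20.5 kcal/mol in electronic energy between the minima at the two ends of the path at B3LYP-D3(BJ)/def2-SVP in the gas phase. Dispersion term removed, the calculation finds a reaction energy of -22.1 kcal/mol in electronic energy between the minima at the two ends of the path at B3LYP/def2-SVP//B3LYP-D3(BJ)/def2-SVP in the gas phase. Then there is a reaction energy of -15.8 kcal/mol in electronic energy between the minima at the two ends of the path at M06-2X/def2-TZVP//B3LYP-D3(BJ)/def2-SVP in the gas phase. Finally the computed value is a reaction energy of -16.2 kcal/mol in electronic energy between the minima at the two ends of the path at ωB97M-V/def2-TZVP//B3LYP-D3(BJ)/def2-SVP in the gas phase.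

Shifts in the barrier against the geometry's own level come next. On the dispersion question, at B3LYP-D3(BJ)/def2-SVP, in electronic energy, the D3(BJ) dispersion term moves the barrier, counted from the minimum at the reactant end of the path, by 0.6 kcal/mol, which counts as about the same. Going from B3LYP-D3(BJ)/def2-SVP to M06-2X/def2-TZVP//B3LYP-D3(BJ)/def2-SVP, in electronic energy in the gas phase, raises the barrier, counted from the minimum at the reactant end of the path, by 5.4 kcal/mol. Going from B3LYP-D3(BJ)/def2-SVP to ωB97M-V/def2-TZVP//B3LYP-D3(BJ)/def2-SVP, in electronic energy in the gas phase, raises the barrier, counted from the minimum at the reactant end of the path, by 2.8 kcal/mol.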